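`C[Si](C)(C)OC[C@:8]1(F)[N:6]=[N:7]1`

Do C8-N6 and C8-N7 both have to break, and does any bond have to be made? Read it off the drawing: `C[Si](C)(C)OC[C@:8]1(F)[N:6]=[N:7]1>>C[Si](C)(C)OC[C:8]F.[N:6]#[N:7]`. As drawn, from left to right, this step is a loss of dinitrogen from a diazirine to a carbene.

Take the left side. You see one molecule with a three-membered ring of C8, N6 and N7, and a double bond joins N6 to N7. What else does C8 carry? A fluorine atom and a methylene group, and that methylene group is bonded to an oxygen atom bearing a trimethylsilyl group. You count four bonds at C8, two of them in the ring.

Now the right side, where you find two separate molecules. One is dinitrogen, made of N6 and N7 with a triple bond between them. The other is the carbene, and its carbene carbon is C8, with just two bonds: one to fluorine, one to the methylene group.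

What is gone? Both C8-N6 and C8-N7 are lost, and the ring is open. What is new? No pair of atoms becomes bonded that was apart on the left: N6 and N7 were partners already, and N6-N7 is drawn double on one side and triple on the other.

One set of geometries, optimised at B3LYP-D3(BJ)/def2-SVP, serves both levels; the comparison is of electronic energies in the gas phase; reaction energies are differences between the separate, relaxed molecules of the two sides. At B3LYP-D3(BJ)/def2-SVP this step's reaction energy is 13.0 kcal/mol; at B3LYP-D3(BJ)/def2-TZVP it is 5.5 kcal/mol: the reaction energy shifts by -7.5 kcal/mol. Over 107 counted steps of this class, shifts run from -8.5 kcal/mol to -7.2 kcal/mol in eight cases of ten, with a median of -7.9 kcal/mol; this step is among those counted and lies inside that span. With a further step of this class in hand, the reaction energy at B3LYP-D3(BJ)/def2-TZVP is estimated as the one at B3LYP-D3(BJ)/def2-SVP less 7.9 kcal/mol, allowing 0.7 kcal/mol (how far the span above reaches from its median); that margin is on the change of level alone. For this step the rule yields 13.0 kcal/mol less 7.9 kcal/mol, that is 5.1 kcal/mol; at B3LYP-D3(BJ)/def2-TZVP the calculation gives 5.5 kcal/mol; the difference, 0.4 kcal/mol, is inside the margin.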